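How high is the barrier for moving the silyl group from one oxygen to the other in this molecule, and how far does that height differ from one calculation to another?

Start with the drawing, `C[SiH:3](C)[O:2]/[CH:9]=[CH:1]\[C:8](c1ccc(Cl)cc1)=[O:6]>>C[SiH:3](C)[O:6]/[C:8](c1ccc(Cl)cc1)=[CH:1]\[CH:9]=[O:2]`. On the left, Si3 carries two methyl groups and one hydrogen, and its fourth bond goes to O2. O2 sits on C9, a carbon with one hydrogen, and C9 is double-bonded to C1, which also has one hydrogen. C1 is joined to C8, the carbonyl carbon, and C8 carries the carbonyl oxygen O6 and a para-chlorophenyl ring. So the two oxygens stand at the two ends of one chain of five atoms, O2, C9, C1, C8, O6, and from C9 to O6 a double bond, a single bond and a double bond alternate along it. The double bond between C9 and C1 is drawn with O2 and C8 on the same side.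

Now read the right-hand side. Si3 still has its two methyl groups and its hydrogen, but it is bonded to O6, and O6 now sits on C8 as a single-bonded oxygen. C8 keeps the para-chlorophenyl ring and is double-bonded to C1. O2 has become a carbonyl oxygen on C9, which is now an aldehyde carbon.

Go through the changes one at a time. Two bonds at silicon change: O6-Si3 forms and O2-Si3 breaks. Four bonds of the chain change order: C8-C1 rises to a double bond, C9-O2 rises to a double bond, O6-C8 drops to a single bond and C1-C9 drops to a single bond. Neither the methyl groups nor the para-chlorophenyl ring has a bond on this list. The path between the two minima passes one saddle point, and its height is the question.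

Energies are electronic, at B3LYP-D3(BJ)/def2-SVP; the barrier is counted from the minimum at the reactant end of the path; each number in a solvent rests on single points at the gas-phase geometries and is set against the gas phase; 0.5 kcal/mol or less counts as about the same. The calculation finds a barrier of 7.4 kcal/mol in the gas phase. In acetonitrile the conductor-like model lowers the barrier by 0.6 kcal/mol and SMD lowers it by 0.8 kcal/mol. In toluene the conductor-like model lowers the barrier by 0.3 kcal/mol and SMD lowers it by 0.3 kcal/mol: both count as about the same as in the gas phase. Acetonitrile and toluene leave the barrier about where the other does, 0.3 kcal/mol apart, both in the conductor-like model. Charges are IAO charges. The labelled atoms are the silicon Si3, the oxygens O2 and O6, and the carbons C9, C1 and C8; at them O6-Si3 forms, O2-Si3 breaks, C8-C1 rises to a double bond, C9-O2 rises to a double bond, O6-C8 drops to a single bond and C1-C9 drops to a single bond. The labelled atoms bear about as much charge, whatever its sign, at the transition state as at the reactant end of the path. Take 100 steps computed alike whose labelled atoms bear about as much charge, signs aside, at the transition state: acetonitrile in the conductor-like model lowers the barrier in 46 of them, leaves it about the same in 36 and raises it in 18; this step is among the 46 with the lower barrier; in SMD acetonitrile lowers this step's barrier.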